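`COCc1cccc([C:4]#[N+:9][S-:6])c1.C[CH:2]=[CH2:5]>>COCc1cccc([C:4]2=[N:9][S:6][CH2:5][C@H:2]2C)c1`

`CC(=O)Oc1cccc([C:4]#[N+:9][S-:6])c1.C[CH:2]=[CH2:5]>>CC(=O)Oc1cccc([C:4]2=[N:9][S:6][CH2:5][C@@H:2]2C)c1`

Each of the two reactions drawn here, read from left to right, is a 1,3-dipolar cycloaddition of a nitrile sulfide to an alkene.

The single change between the two structures lies in one ring substituent: the methoxymethyl member carries a methoxymethyl group, joined to the benzene ring through its methylene carbon, and the acetoxy member carries an acetoxy group, joined to the ring through its ester oxygen. In each member this group stands meta to the ring carbon that bears C4. It sits on no reacting atom and on no atom next to one. The rest of the nitrile sulfide is common to both members: C4 is bonded to the ring and triple-bonded to N9, which carries the formal positive charge, and N9 is bonded to S6, which carries the formal negative charge. The partner in both reactions is propene, in which C2 bears the methyl group and is double-bonded to the terminal methylene carbon C5. Two bonds form, C4-C2 and S6-C5, and no bond breaks. C2-C5 drops to a single bond. C4-N9, drawn triple in the reactant, is drawn double in the product, and the formal charges on N9 and S6 are gone. Each product holds a five-membered ring. That ring runs through C4, N9, S6, C5 and C2, with the aryl group on C4 and the methyl group on C2, which is a stereocentre as drawn.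

For either member a barrier is the height above the separated molecules; two barriers that lie 1.0 kcal/mol or less apart count as too close to call; the energies at both levels rest on the geometries optimised at B3LYP-D3(BJ)/def2-SVP; all barriers here are electronic energies in the gas phase. For the methoxymethyl member the barrier at B3LYP-D3(BJ)/def2-SVP is 5.8 kcal/mol, for the acetoxy member it is 5.4 kcal/mol, a gap of 0.4 kcal/mol: too close to call. The barriers at ωB97M-V/def2-TZVP are 10.2 kcal/mol for the methoxymethyl member and 8.8 kcal/mol for the acetoxy member; the gap is 1.4 kcal/mol, and the lower barrier is the acetoxy member's. Between B3LYP-D3(BJ)/def2-SVP and ωB97M-V/def2-TZVP the two barriers move by +4.4 kcal/mol (the methoxymethyl member) and +3.4 kcal/mol (the acetoxy member); taken as the acetoxy member's barrier less the methoxymethyl member's, the gap is -0.4 kcal/mol at B3LYP-D3(BJ)/def2-SVP and -1.4 kcal/mol at ωB97M-V/def2-TZVP, a move of 1.0 kcal/mol. Over 522 counted pairs, made of 364 reactions of this class, barriers move by 5.1 kcal/mol in the median, gaps by 0.4 kcal/mol, each taken without its sign; in eight of ten pairs the gap moves by 0.8 kcal/mol at most; the order that is called at B3LYP-D3(BJ)/def2-SVP, in 284 pairs, stands at ωB97M-V/def2-TZVP in 243, is turned round in none and is too close to call in 41; this pair is among those counted. Turning to a further pair of the class, what the gap is at B3LYP-D3(BJ)/def2-SVP serves as the estimate at ωB97M-V/def2-TZVP, and 0.8 kcal/mol is what eight of ten keep within; against a gap's 0.4 kcal/mol, a barrier's own median move is 5.1 kcal/mol: twice as much or more; how true either level is lies outside these numbers. This pair's own move of the gap, 1.0 kcal/mol, lies beyond the 0.8 kcal/mol of eight in ten; at B3LYP-D3(BJ)/def2-SVP the two are too close to call; at ωB97M-V/def2-TZVP the acetoxy member has the lower barrier.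

How often such an estimate holds was counted on some computed cases of the class; for further cases it may hold less often.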